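Bonds to make and break in `CC(=O)OC[CH2:6][C:9](=[O:1])[N-:5][N+:4](C)(C)C>>CC(=O)OC[CH2:6][N:5]=[C:9]=[O:1].C[N:4](C)C`: C6-N5 forms, C6-C9 breaks, N5-N4 breaks. As drawn, from left to right, this step is a Curtius-type rearrangement of an N-acyl aminimide, the carbon group passing from the acyl carbon to nitrogen as the tertiary amine leaves. The reactant is a single molecule, `CC(=O)OC[CH2:6][C:9](=[O:1])[N-:5][N+:4](C)(C)C`, and both of its formal charges are on nitrogen: N5 carries the minus, N4 the plus. N4 holds three methyl groups besides N5. N5 is bonded to N4 and to the acyl carbon C9, and bears no hydrogen. C9 carries the doubly bonded O1 and the methylene carbon C6. C6 is joined through a second methylene carbon to the oxygen of an acetate ester group. On the product side there are two neutral molecules, with no formal charge on either. One is the isocyanate `CC(=O)OC[CH2:6][N:5]=[C:9]=[O:1]`, where N5 holds C6 and C9-N5 rises to a double bond, leaving C9 with two double bonds, to N5 and to O1. The other is trimethylamine `C[N:4](C)C`, which is N4 with its three methyl groups. The zero of every barrier is the reactant at its lowest located minimum; the geometries are those optimised in the gas phase, and a solvent model enters by single-point energies on them; one level serves throughout, B3LYP-D3(BJ)/def2-SVP, and the energies are electronic. From the gas phase to a conductor-like polarizable continuum model of acetonitrile this step's barrier goes from 35.8 kcal/mol to 40.4 kcal/mol, a shift of +4.6 kcal/mol with the change of medium. In the class as counted, 33 steps, the median of the shifts is +5.1 kcal/mol, and +4.3 kcal/mol to +6.0 kcal/mol is the span of eight in ten; this step, itself counted, lies within that span. If a further step of this class is in question, add 5.1 kcal/mol to its barrier in the gas phase to estimate the one in the conductor-like model of acetonitrile; the margin on that is 0.9 kcal/mol (so far does the span reach from its median); the margin is on the shift alone, not on how true the continuum model is. With this step's own numbers the rule reads 35.8 kcal/mol plus 5.1 kcal/mol, or 40.9 kcal/mol; the barrier computed in the conductor-like model of acetonitrile is 40.4 kcal/mol, a distance of 0.5 kcal/mol, inside the margin; had nothing been added, 4.6 kcal/mol would lie between the two.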